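`C[C:7]#[N+:1][CH-:4]/[C:3](C)=[C:5](/c1ncco1)[CH3:10]`

The single change lies on C5: one member carries an oxazol-2-yl group there, the other a cyclobutyl group, and the rest of the two structures is identical. The oxazol-2-yl member runs as `C[C:7]#[N+:1][CH-:4]/[C:3](C)=[C:5](/c1ncco1)[CH3:10]>>C/[CH:7]=[N:1]/[CH:4]=[C:3](/C)[C:5](c1ncco1)=[CH2:10]`. The cyclobutyl member starts from `CC#[N+][CH-]/C(C)=C(\C)C1CCC1` and ends as `C=C(/C(C)=C\N=C\C)C1CCC1`.

In both reactions, H10 moves from C10 to C7: H10-C10 breaks and H10-C7 forms. In the same step, C10-C5 rises to a double bond, C5-C3 drops to a single bond, C3-C4 rises to a double bond and N1-C7 drops from a triple to a double bond. C5 keeps all its neighbours. It is bonded directly to C10, the carbon that gives up H10, while C7, which receives H10, stands at the other end of the chain.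

Three questions are open. What does exchanging the group on C5 do to the barrier? How far has each bond to H10 come at each transition state? And where does each step end?

Unless something else is named, an energy here is an electronic energy at ωB97M-V/def2-TZVP on geometries from B3LYP-D3(BJ)/def2-SVP in the gas phase and a barrier is counted from the minimum at the reactant end of the path. In this pair, from the oxazol-2-yl member to the cyclobutyl member the barrier in electronic energy above the minimum at the reactant end of the path at ωB97M-V/def2-TZVP//B3LYP-D3(BJ)/def2-SVP in the gas phase goes up by 1.2 kcal/mol, from 12.2 kcal/mol to 13.4 kcal/mol.

Now the transition states. The bond orders are of Wiberg's kind, in the IAO basis, at B3LYP-D3(BJ)/def2-SVP. The varied group stands beside C10. The bond to ask about is therefore H10-C10, and then H10-C7. How do the two lengths compare in the oxazol-2-yl member? H10-C10 at the transition state of the oxazol-2-yl member, 1.29 Å, is shorter than H10-C7, 1.43 Å. As for progress, at the transition state of the oxazol-2-yl member, H10-C10 and H10-C7 are about equally far along.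

The same two questions go to the cyclobutyl member. Here, H10-C7 at the transition state of the cyclobutyl member, 1.44 Å, is longer than H10-C10, 1.29 Å, and H10-C10 and H10-C7 are about equally far along at the transition state of the cyclobutyl member. Set side by side, the two members are about the same in the H10-C7 distance, the H10-C10 distance, the share of its change in bond order that H10-C7 has made and the share of its change in bond order that H10-C10 has made, all at the transition state. For the place of the saddle point along the path, the transition state is central in both members.

That leaves the end of each step. For the whole reaction, the reaction energy in electronic energy between the minima at the two ends of the path at ωB97M-V/def2-TZVP//B3LYP-D3(BJ)/def2-SVP in the gas phase for the cyclobutyl member, -27.5 kcal/mol, is lower than that for the oxazol-2-yl member, -24.3 kcal/mol.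

One further pair of barriers remains for the reader to set beside the earlier two. The calculation has a barrier for the oxazol-2-yl member of 9.9 kcal/mol in electronic energy above the minimum at the reactant end of the path at B3LYP-D3(BJ)/def2-SVP in the gas phase. Beside it stands a barrier for the cyclobutyl member of 9.9 kcal/mol in electronic energy above the minimum at the reactant end of the path at B3LYP-D3(BJ)/def2-SVP in the gas phase.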